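Question: for the reaction `O=[C:8]=[CH:5]Br.FC(F)C[CH:4]=[O:2]>>O=[C:8]1[C@H:5](Br)[C@H:4](CC(F)F)[O:2]1`, which bonds change between the labelled atoms, and how high is its barrier?

In `O=[C:8]=[CH:5]Br` a bromine atom and a hydrogen sit on C5, and C5 is joined by a double bond to C8. C8 carries a terminal oxygen through a second double bond and has no other substituent. In `FC(F)C[CH:4]=[O:2]` the reacting atoms are the two ends of the aldehyde group: O2 is terminal, and C4 carries a hydrogen and a methylene group. That methylene group is joined to a carbon with two fluorine atoms and one hydrogen.

As drawn, from left to right, this step is a [2+2] cycloaddition of a ketene with a carbonyl compound to a beta-lactone.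

Four atoms take part: C5 and C8 from the ketene, C4 and O2 from the aldehyde. Two bonds form, and each joins an atom of one molecule to an atom of the other. C5-C4 forms, a new carbon-carbon bond between the bromine-bearing carbon and the aldehyde carbon. C8-O2 forms, a new carbon-oxygen bond between the central ketene carbon and the aldehyde oxygen. C5-C8 drops to a single bond. C4-O2 drops to a single bond. No bond is broken outright, and no atom leaves. The double bond from C8 to the terminal oxygen stays in place as a carbonyl group.

The product `O=[C:8]1[C@H:5](Br)[C@H:4](CC(F)F)[O:2]1` has a new four-membered ring, running through C8, C5, C4 and O2 and back to C8. In it C8 bears the carbonyl oxygen, C5 bears bromine and hydrogen, and C4 bears hydrogen and the fluorinated chain. C5 and C4 are stereocentres, each drawn with a defined configuration.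

In this class two molecules meet at the saddle point; level, geometries and harmonic frequencies: B3LYP-D3(BJ)/def2-SVP; ideal gases, 298.15 K, 1 atm each; barriers count from the separated molecules. A Gibbs free energy of activation adds to the electronic barrier the changes in zero-point energy, thermal enthalpy and, times minus the temperature, entropy. A correction of +14.4 kcal/mol leads from 14.2 kcal/mol in electronic energy to 28.6 kcal/mol in free energy. By itself the entropy term is +13.5 kcal/mol: two molecules that moved freely are one unit at the saddle point, and that motion is now vibration. In the 380 reactions counted for this class the median correction is +14.2 kcal/mol, four in five from +13.6 kcal/mol to +15.1 kcal/mol; here it lies inside that range. What to try on a further reaction of the class: add 14.2 kcal/mol, allow a margin of 0.9 kcal/mol; at least four cases in five stayed inside that. Here: 28.4 kcal/mol by the sum, 28.6 kcal/mol by the calculation: 0.2 kcal/mol apart, inside the margin.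

How often such an estimate holds was counted on some computed cases of the class; for further cases it may hold less often.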